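`C[C:3]#[N+:7][O-:4].COC(=O)[C:8](OC(C)=O)=[CH2:9]`

On C3 of `C[C:3]#[N+:7][O-:4]` sits a methyl group; C3 is triple-bonded to N7, which bears the formal positive charge and carries O4, which bears the formal negative one. In `COC(=O)[C:8](OC(C)=O)=[CH2:9]`, C8 bears a methyl ester group and an acetoxy group, attached through its oxygen, and C9 is a methylene end. The product drawn is `COC(=O)[C@@:8]1(OC(C)=O)[C:3](C)=[N:7][O:4][CH2:9]1`.

The step drawn here, read from left to right, is a 1,3-dipolar cycloaddition of a nitrile oxide to an alkene.

Which bonds change, and between which atoms? Two bonds form. C3-C8 joins the carbon bearing the methyl group to the alkene carbon bearing the ester and acetoxy groups, and O4-C9 joins the oxygen to the methylene end. C8-C9 drops to a single bond. C3-N7 is drawn as a triple bond on the left and as a double bond on the right.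

What does the product hold at these atoms? It has a ring of five atoms, in which O4 is bonded to N7. C8 is drawn with a defined configuration, and its four partners are C3, C9, the ester carbon and the acetoxy oxygen.

Nothing was optimised in a solvent model: the gas-phase geometries are kept, and the energy in such a model is computed on them as they are; every barrier here is an electronic energy at B3LYP-D3(BJ)/def2-SVP; the zero of every barrier is the separated molecules.

This step's barrier is 7.8 kcal/mol in the gas phase and 9.3 kcal/mol in a conductor-like polarizable continuum model of toluene: a change of +1.5 kcal/mol.

Across the 1,540 steps counted in this class, the same change of medium shifts the barrier by +0.9 kcal/mol in the median, and by +0.5 kcal/mol to +1.5 kcal/mol in eight of ten; this step belongs to those counted and lies at the upper edge of that span.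

When a further step of the class is taken up, the barrier in the conductor-like model of toluene is estimated as the one in the gas phase plus 0.9 kcal/mol; the margin that goes with the estimate is 0.6 kcal/mol, the farthest that the span runs from its median; the margin is on the shift alone, not on how true the continuum model is; with 0.6 kcal/mol of margin on 0.9 kcal/mol, eight cases of ten share the sign of the shift, while its size runs from +0.5 kcal/mol to +1.5 kcal/mol.

On the present step 7.8 kcal/mol plus 0.9 kcal/mol comes out at 8.7 kcal/mol, beside 9.3 kcal/mol computed in the conductor-like model of toluene, so that 0.6 kcal/mol lies between the two, inside the margin; with nothing added the gap would be 1.5 kcal/mol.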